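`C[N-:8][N+:9]#[C:1]C(F)(F)F.C/[CH:3]=[CH:4]\[N+](=O)[O-]`

Question: what does the exchange of the nitro group on C4 for a formyl group do to the barrier and the transition state of this cycloaddition?

The nitro member is drawn as `C[N-:8][N+:9]#[C:1]C(F)(F)F.C/[CH:3]=[CH:4]\[N+](=O)[O-]>>C[N:8]1[N:9]=[C:1](C(F)(F)F)[C@@H:4]([N+](=O)[O-])[C@H:3]1C`. Its partner `C[N-:8][N+:9]#[C:1]C(F)(F)F` bears a trifluoromethyl group on C1 and a methyl group on N8, and this partner is common to both members. The alkene `C/[CH:3]=[CH:4]\[N+](=O)[O-]` bears a methyl group on C3 and the nitro group on C4; the formyl member has `C/[CH:3]=[CH:4]\C=O` in its place. The bonds C1-C4 and N8-C3 form, C1-N9 drops from a triple to a double bond, and C4-C3 drops to a single bond. The varied group sits directly on C4, an atom that gains a bond, and next to C3, the other alkene atom that gains one.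

The forecaster reasoned that the nitro group was the stronger acceptor of the two. Such a group would lower the empty orbital of the alkene, and it would stabilize the charge at C4 more effectively than the formyl group could. The forecaster also expected some repulsion between the nitro group and the nitrogen atoms of the partner. The forecaster concluded that the nitro member would have the lower barrier, and it judged how wide the gap would be.

Unless something else is named, an energy here is an electronic energy at ωB97M-V/def2-TZVP on geometries from B3LYP-D3(BJ)/def2-SVP in the gas phase and a barrier is counted from the separated molecules. The blind forecast that the nitro member would have the lower barrier does not hold: the barrier in electronic energy above the separated molecules at ωB97M-V/def2-TZVP//B3LYP-D3(BJ)/def2-SVP in the gas phase for the nitro member, 6.6 kcal/mol, is higher than that for the formyl member, 5.0 kcal/mol. On the size of the gap, the blind forecast of 2.5 kcal/mol for the gap by which the nitro member would lie below the other, both barriers taken in electronic energy above the separated molecules at ωB97M-V/def2-TZVP//B3LYP-D3(BJ)/def2-SVP in the gas phase, came out 4.1 kcal/mol too large. Stated from the formyl member to the nitro member, the barrier in electronic energy above the separated molecules at ωB97M-V/def2-TZVP//B3LYP-D3(BJ)/def2-SVP in the gas phase of the nitro member lies 1.6 kcal/mol above that of the formyl member.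

Now the two transition states, where the reacting atoms form a ring of five atoms in each member. The optimised structures show lengths of 2.37 Å for C1-C4 and 2.31 Å for N8-C3 at the transition state of the nitro member and lengths of 2.43 Å for C1-C4 and 2.29 Å for N8-C3 at the transition state of the formyl member. The bond on the atom that bears the varied group is C1-C4, and here C1-C4 at the transition state of the nitro member, 2.37 Å, is shorter than that bond at the transition state of the formyl member, 2.43 Å.

The bond orders are of Wiberg's kind, in the IAO basis, at B3LYP-D3(BJ)/def2-SVP. For the remaining measures of the two bonds, the two members are about the same in the N8-C3 distance, the share of its change in bond order that C1-C4 has made and the share of its change in bond order that N8-C3 has made, all at the transition state. Taking each member alone, N8-C3 and C1-C4 are about equally far along at the transition state of the nitro member, and N8-C3 and C1-C4 are about equally far along at the transition state of the formyl member. The transition state is early in both members.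

As for where the step ends, the reaction energy in electronic energy between the separate, relaxed molecules of the two sides at ωB97M-V/def2-TZVP//B3LYP-D3(BJ)/def2-SVP in the gas phase for the formyl member, -72.1 kcal/mol, is higher than that for the nitro member, -73.5 kcal/mol. Beside the barriers above stands a second pair: the barrier in electronic energy above the separated molecules at B3LYP-D3(BJ)/def2-SVP in the gas phase for the formyl member, 0.5 kcal/mol, and that for the nitro member, 1.4 kcal/mol, are about the same.

How does the barrier go with the C1-C4 distance at the transition state?

In this pair the lower barrier in electronic energy above the separated molecules at ωB97M-V/def2-TZVP//B3LYP-D3(BJ)/def2-SVP in the gas phase goes with the longer C1-C4 distance at the transition state.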